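The question: for the step `C[CH:5]([N:8]=[CH2:9])[CH2:3]O>>C[CH:5]=[N+:8]=[CH-:9].O[CH3:3]`, how high is the barrier in each of two kinds of calculation, does this step go with its class, and what is to be allowed for on a next step of that class?

C3-H9, a carbon-hydrogen bond, has to be made; C9-H9, a carbon-hydrogen bond, and C5-C3, a carbon-carbon bond, have to be broken; C5-N8, drawn as a single bond in the reactant, rises to a double bond. By its class are meant the steps of two public data sets, computed anew, that share its pattern of bonds formed, broken and changed in order between the same elements.

The reactant `[CH2:9]=[N:8][CH:5](C)[CH2:3]O` is a neutral open-chain imine built on a three-carbon chain. C5 is the middle carbon of that chain: it bears a methyl group, one hydrogen, N8 and C3. C3 is a methylene carbon that carries the hydroxyl group. N8 has a single bond to C5 and a double bond to C9. C9 is a terminal methylene carbon with two hydrogens, one of which is H9. C9 and C3 are therefore linked through N8 and C5. The bonds that change touch neither the hydroxyl group nor the methyl group: the oxygen stays on C3, and the methyl group stays on C5.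

The step carries H9 from C9 to C3 and severs C3 from C5, so one molecule gives two. One of them is methanol, `[CH3:3]O`, in which C3 now bears the hydroxyl group and three hydrogens, the former H9 among them. The other is `[CH-:9]=[N+:8]=[CH:5]C`, in which N8 has a double bond to each of C5 and C9. There C5 bears the methyl group and its hydrogen, N8 a formal positive charge, and C9 one hydrogen and a formal negative charge. Neither product holds a ring.

On geometries from B3LYP-D3(BJ)/def2-SVP throughout: electronic energies in the gas phase, with barriers from the minimum at the reactant end of the path. This step's barrier reads 91.4 kcal/mol at M06-2X/def2-TZVP and 91.4 kcal/mol at ωB97M-V/def2-TZVP, a move by 0.0 kcal/mol. For that change the class's median is +0.3 kcal/mol over 48 steps computed alike; eight of ten lie between -0.4 kcal/mol and +1.1 kcal/mol; this step lies inside that span. The class's median move, +0.3 kcal/mol, is small: what counts on a next step of this class computed alike is the allowance: the barrier at M06-2X/def2-TZVP with the median added came within 0.8 kcal/mol of the barrier at ωB97M-V/def2-TZVP in eight of ten or more of these steps. This step's own sum, 91.7 kcal/mol, misses its barrier at ωB97M-V/def2-TZVP by 0.3 kcal/mol: within the allowance; with nothing added the two barriers lie 0.0 kcal/mol apart; this step is one of the 48 steps counted.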